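`C=C/[CH:2]=[CH:6]\[CH:9]=[CH:4]/[CH2:5]c1ccc(F)cc1>>C=C[CH2:2]/[CH:6]=[CH:9]\[CH:4]=[CH:5]\c1ccc(F)cc1`

`C=C/[CH:2]=[CH:6]\[CH:9]=[CH:4]/[CH2:5]CO>>C=C[CH2:2]/[CH:6]=[CH:9]\[CH:4]=[CH:5]\CO`

Each of the two reactions drawn here, read from left to right, is a [1,5]-sigmatropic hydrogen shift.

The two structures differ in one group, the one on C5, an atom that loses a bond in the reaction: the 4-fluorophenyl member carries there a benzene ring joined through one ring carbon, with fluorine on the ring carbon opposite, and the hydroxymethyl member carries a methylene carbon that bears a hydroxyl group. The rest of the two reactants is identical. Each is an open-chain triene: a vinyl group stands on C2, C2 is double-bonded to C6, C6 is single-bonded to C9, C9 is double-bonded to C4, and C4 is single-bonded to C5, a saturated carbon that holds H5. In both reactions the H5-C5 bond breaks and the H5-C2 bond forms in the same step. Along the chain, C5-C4 rises to a double bond, C4-C9 drops to a single bond, C9-C6 rises to a double bond, and C6-C2 drops to a single bond. The products are trienes with a conjugated diene unit: C2, now saturated, joins the vinyl group to the C6 end of the diene, and the C5 end bears the 4-fluorophenyl or hydroxymethyl group.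

A gap is called only where it is larger than 1.0 kcal/mol; no structure is optimised anew in the solvent model: the geometries are the gas-phase ones; a barrier means, for both members, the height above the reactant at its lowest located minimum; the kind of energy and the level stay the same throughout: electronic energy, at B3LYP-D3(BJ)/def2-SVP.

In the gas phase one finds a barrier of 35.9 kcal/mol for the 4-fluorophenyl member and of 43.0 kcal/mol for the hydroxymethyl member: the two lie 7.1 kcal/mol apart, and the 4-fluorophenyl member has the lower barrier.

The barriers in a conductor-like polarizable continuum model of acetonitrile are 36.8 kcal/mol for the 4-fluorophenyl member and 42.5 kcal/mol for the hydroxymethyl member; the gap is 5.7 kcal/mol, and the lower barrier is the 4-fluorophenyl member's.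

The change from the gas phase to the conductor-like model of acetonitrile moves the 4-fluorophenyl member's barrier by +0.9 kcal/mol and the hydroxymethyl member's by -0.5 kcal/mol; the gap between the two, counted as the hydroxymethyl member's barrier less the 4-fluorophenyl member's, changes from +7.1 kcal/mol to +5.7 kcal/mol, by 1.4 kcal/mol.

Among 155 counted pairs that 114 reactions of the class form, a single barrier moves by a median of 0.4 kcal/mol, the gap of a pair by a median of 0.2 kcal/mol, signs left aside; eight of ten gaps stay within 0.6 kcal/mol; of the 61 pairs whose gap is called in the gas phase, the order in the conductor-like model of acetonitrile is the same in 56, the reverse in none and too close to call in 5; the count takes in this pair too.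

For a further pair of this class, the estimate of the gap in the conductor-like model of acetonitrile is the gap in the gas phase, to within 0.6 kcal/mol in eight cases of ten; the barriers themselves move at least twice as far: 0.4 kcal/mol in the median against 0.2 kcal/mol; what is counted is what the change of medium does to a pair's gap, not the error of the continuum model.

The gap of this pair moves by 1.4 kcal/mol, which lies beyond the 0.6 kcal/mol that covers eight cases of ten; and the order stands: the lower barrier is the 4-fluorophenyl member's in the gas phase and in the conductor-like model of acetonitrile.

How often such an estimate holds was counted on some computed cases of the class; for further cases it may hold less often.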